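`C[C:9](=O)[C:1](N)=O.N/[CH:5]=[CH:6]/O`

Two carbon-carbon bonds have to be made in this reaction, C1-C5 and C9-C6, and one has to be given up, C1-C9. The partners are `C[C:9](=O)[C:1](N)=O` and `N/[CH:5]=[CH:6]/O`. In the former, the amide carbon C1 is joined directly to the ketone carbon C9, which also bears a methyl group. In the latter, C5 carries an amino group and C6 a hydroxyl group, and the two are drawn with a double bond between them. The product, `C[C:9](=O)[C@H:6](O)[C@@H:5](N)[C:1](N)=O`, has the two alkene carbons inserted between C9 and C1, so that the chain now reads C9, C6, C5, C1. C6-C5 drops to a single bond in the drawn structures. The four reacting atoms form a ring of four at the transition state.

The drawings leave several things open. Do the three bond changes proceed together, or one after the other? Where on the path does the transition state lie? How high is the barrier?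

Two conventions are needed for what comes next. On the bonding side, the charges are IAO charges and the bond orders are of Wiberg's kind, in the IAO basis. On the energy side, unless something else is named, an energy here is an electronic energy at B3LYP-D3(BJ)/def2-SVP in the gas phase, and a barrier is counted from the complex of the two partners.

The path can then be taken from the reactant end. The thing to look at at a point on the climb is how the three distances around the four-membered arrangement compare with their bond orders: 24% into the stretch of the path in which the bonds change, the electronic energy at B3LYP-D3(BJ)/def2-SVP in the gas phase stands at 21.3 kcal/mol above the complex of the two partners; C1-C5 is 2.57 Å long (bond order 0.01), C9-C6 is 1.90 Å long (0.46), C1-C9 is 1.62 Å long (0.84).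

As for the sequence of the two new bonds, along the path C1-C5 lags behind C9-C6. The same question can be put for the bond that is given up, and here along the path C1-C9 lags behind C9-C6. The shape of the profile is also settled by the calculation: the path has a single stage.

The location of the saddle point comes next. In the computed path, the transition state comes at 54% of the stretch of the path in which the bonds change. The climb to it is a barrier in electronic energy above the complex of the two partners at B3LYP-D3(BJ)/def2-SVP in the gas phase that comes to 37.4 kcal/mol. A single-point evaluation on the same geometries yields a barrier in electronic energy above the complex of the two partners at ωB97M-V/def2-TZVP//B3LYP-D3(BJ)/def2-SVP in the gas phase that comes to 38.4 kcal/mol.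

What remains is the product side of the saddle point. The quantities of interest there are the distance between C1 and C5, the state of the link between C1 and C9, and the energy that the system still holds relative to the complex: 75% into the stretch of the path in which the bonds change, the electronic energy at B3LYP-D3(BJ)/def2-SVP in the gas phase stands at 28.7 kcal/mol above the complex of the two partners; C1-C5 is 2.13 Å long (bond order 0.49), C9-C6 is 1.53 Å long (0.92), C1-C9 is 2.31 Å long (0.15).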